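Student: When these two molecules join into a ring, where on the way does the energy peak, and do the two new bonds close as a pair or in turn?

Let us begin with what the drawings show. One partner is `COC(=O)C[N+:7](=[CH2:5])[O-:2]`. Its reacting atoms are a methylene carbon C5, doubly bonded to N7, and an oxygen O2 on the same nitrogen. N7 carries a formal positive charge and O2 a formal negative one. N7 also bears a methylene group that leads on to a methyl ester. The other partner is `O=C1OC[CH:3]=[CH:6]1`, a lactone ring of five atoms that holds a carbon-carbon double bond. C6 of that double bond sits next to the ring carbonyl carbon. C3 sits next to the ring methylene group, which is bonded to the ring oxygen.

The product is `COC(=O)C[N:7]1[CH2:5][C@H:6]2C(=O)OC[C@H:3]2[O:2]1`. Comparing it with the starting structures tells us what must happen. C5-C6 forms and O2-C3 forms. C5-N7 drops to a single bond, and C6-C3 drops to a single bond as well. The result is a new ring made of O2, C3, C6, C5 and N7, sharing the C6-C3 edge with the lactone. The reacting atoms form a ring of five atoms at the transition state, and the path followed here is the exo one.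

The drawings leave several things open. How far apart are the ends of the two new bonds at the start of the stretch in which the bonds change? Where in that stretch does the transition state lie? How high is it? Do the two new bonds change as a pair or in turn?

Two conventions are needed to talk about this. On energies, what follows is electronic energy at B3LYP-D3(BJ)/def2-SVP in the gas phase wherever nothing else is named, with each barrier counted from the complex of the two partners. On the electronic structure, the charges are IAO charges and the bond orders are of Wiberg's kind, in the IAO basis.

Now walk the path from the reactant end, watching the two gaps between the partners, one at the carbon end and one at the oxygen end. In the calculation, at 3% of the stretch of the path in which the bonds change the electronic energy at B3LYP-D3(BJ)/def2-SVP in the gas phase is 3.9 kcal/mol above the complex of the two partners, with C5-C6 at 2.75 Å (bond order 0.06), O2-C3 at 2.46 Å (0.08).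

Next, go on to the neighbourhood of the top and look at the same two gaps again, with their bond orders side by side. There, at 49% of that stretch the energy is 12.2 kcal/mol, with C5-C6 at 2.18 Å (bond order 0.39), O2-C3 at 2.01 Å (0.40).

Where exactly is the saddle point? The computed path shows that the transition state comes at 48% of the stretch of the path in which the bonds change.

How high is it? The climb along this path comes out as a barrier of 12.2 kcal/mol in electronic energy above the complex of the two partners at B3LYP-D3(BJ)/def2-SVP in the gas phase. A single-point energy on the same geometries gives a barrier of 15.3 kcal/mol in electronic energy above the complex of the two partners at ωB97M-V/def2-TZVP//B3LYP-D3(BJ)/def2-SVP in the gas phase.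

That leaves your question about the sequence of the two closures, and the bond orders followed from end to end settle it: along the path O2-C3 and C5-C6 change together.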